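Start with what sits on the reacting atoms in the reaction as drawn: `CC(=O)c1ccc([C@@H:2]2[CH2:9][C:3](=O)[O:1]2)cc1>>CC(=O)c1ccc([CH:2]=[O:1])cc1.O=[C:3]=[CH2:9]`. As drawn, from left to right, this step is a [2+2] cycloreversion of a beta-lactone to a ketene and a carbonyl compound.

What do you see on the left? You see one molecule, `CC(=O)c1ccc([C@@H:2]2[CH2:9][C:3](=O)[O:1]2)cc1`, and at its heart a four-membered ring made of O1, C2, C9 and C3. Go round that ring atom by atom. C2 is bound to O1 and C9, and it carries one hydrogen and a benzene ring. That benzene ring bears an acetyl group para to C2. As drawn, C2 is the one stereocentre of the molecule. C9 is a methylene group, with its two hydrogens and nothing else beyond the ring. C3 is the carbonyl carbon of the lactone: it carries an oxygen outside the ring and is bound to C9 and O1. O1 is the ring oxygen, and it bears nothing beyond C2 and C3.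

Which reacting atom carries a substituent other than hydrogen or the carbonyl oxygen? C2 alone. The benzene ring and the acetyl group bear no labels, and none of their bonds changes.

Now, what has to happen to the ring? Two ring bonds break, C9-C2 and O1-C3, and these two share no atom. The ring therefore opens into two separate molecules.

What is new on the right? C2-O1 rises to a double bond: C2 is now the aldehyde carbon of `CC(=O)c1ccc(C=O)cc1`, bearing its hydrogen and the benzene ring, and it is a stereocentre no longer. C9-C3 rises to a double bond: in `[CH2:9]=[C:3]=O`, C3 bears two double bonds, one to C9 and one to its oxygen.

Electronic energies in the gas phase, barriers from the reactant at its lowest located minimum; both levels on geometries from B3LYP-D3(BJ)/def2-SVP. This step's barrier reads 50.4 kcal/mol at B3LYP/def2-SVP and 49.3 kcal/mol at B3LYP-D3(BJ)/def2-SVP, a move by -1.1 kcal/mol. For that change the class's median is -0.6 kcal/mol over 164 steps computed alike; eight of ten lie between -1.1 kcal/mol and 0.0 kcal/mol; this step lies at the lower edge of that span. For a next step of this class computed alike: add the class's median to the barrier at B3LYP/def2-SVP and allow for 0.6 kcal/mol: in eight of ten or more of these steps the sum lay that near the barrier at B3LYP-D3(BJ)/def2-SVP. For this step the sum is 49.8 kcal/mol and the barrier at B3LYP-D3(BJ)/def2-SVP 49.3 kcal/mol: 0.5 kcal/mol apart, within the allowance; with nothing added the two barriers lie 1.1 kcal/mol apart; this step is one of the 164 steps counted.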